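How far along its path does the saddle point of the step `C[Si](C)(C)[C@H:1]1[CH:2]=[CH:9][CH2:4]1>>C[Si](C)(C)/[CH:1]=[CH:2]\[CH:9]=[CH2:4]` lie, and where does that place the step among the others of its class?

The bond C1-C4 breaks, C1-C2 rises to a double bond, C9-C4 rises to a double bond, and C2-C9 drops to a single bond. The step drawn here, read from left to right, is an electrocyclic ring opening of a cyclobutene.

The reactant is a ring of four carbon atoms that holds one double bond. Going round that ring from its substituted carbon, C1 is joined to C2, C2 is joined to C9 by the double bond, C9 is joined to C4, and C4 closes the circuit at C1. C1 is the one carbon of the ring that carries a substituent: it bears a trimethylsilyl group, whose silicon holds three methyl groups, and one hydrogen. C1 is drawn as a stereocentre, with silicon, hydrogen, C2 and C4 as its four neighbours. C2 and C9 carry one hydrogen each. C4 is a methylene carbon with two hydrogens. The two ends of the breaking bond therefore differ as drawn: C1 bears the silyl group, and C4 bears hydrogens alone. C1 is also directly bonded to C2, so the silyl group stands next to one end of the ring double bond.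

The product is an open chain of four carbon atoms with two double bonds. Its carbons run in the order C1, C2, C9, C4. C4 is now a methylene end, and C1 stands at the opposite end of the chain with the trimethylsilyl group and its one hydrogen. Across C1-C2 the drawing puts the trimethylsilyl group and C9 on the same side. C1 has three neighbours in the product, and the stereocentre of the reactant is gone.

Reactant and product are isomers. No atom enters or leaves, no hydrogen moves, and silicon stays bonded to C1 on both sides. The path in question starts at the silylated ring and ends at the silylated open chain.

How far a bond has come means the share that it has made of its change in Wiberg bond order between the path's two ends; energies are electronic, at B3LYP-D3(BJ)/def2-SVP, in the gas phase, counted from the minimum at the reactant end of the path. The barrier comes to 31.5 kcal/mol, the reaction energy to -8.6 kcal/mol. The saddle point in numbers: C1-C4 2.18 Å (bond order 0.59). The 210 steps of its class, computed alike, have a median of 45% for how far the breaking bond has come at the saddle point, and eight of ten lie between 41% and 49%; here it is 43%: this step lies inside that span. Cut in two at their median reaction energy, -9.5 kcal/mol, these steps part so: the more downhill half has its saddle points at a median of 46%, the other half at 43%: 3 points apart, the more downhill half the further along, but step by step no tie bears it out (a correlation of +0.08 between reaction energy and progress): in this class the two halves do not part clearly; this step is of the less downhill half. Beside two other classes computed alike, from the most downhill on, each with its median reaction energy and the median of how far the bonds have come at its saddle points: 158 steps of the kind a 1,3-dipolar cycloaddition of an azimine to an alkyne: -51.5 kcal/mol, 30%; 68 steps of the kind a [2+2] cycloaddition of two ketenes to a cyclobutane-1,3-dione: -27.8 kcal/mol, 39%; this step's own class, 210 steps: -9.5 kcal/mol, 45%. Within 4 points of the median of this step's class: there lie eight of ten or more of its steps, and so much a next step of the class has to allow for.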